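Here is the drawing the forecaster had in front of it, and you now have the same one: `CC(C)O/C=[C:1]1\[CH2:7][C:5](=O)[O:2]1>>CC(C)OC=[C:1]=[O:2].O=[C:5]=[CH2:7]`. The forecaster thought at once of the ring, a four-membered lactone that two sigma bonds held shut.

As drawn, from left to right, this step is a [2+2] cycloreversion of a 4-alkylidene beta-lactone to two ketenes.

Read the labels with me. The ring runs C1, C7, C5, O2 and back to C1. C1 carries the exocyclic double bond to the carbon that bears the isopropoxy group, C5 carries the carbonyl oxygen, and C7 is the ring methylene. The bonds that break are C7-C1 and C5-O2. C1 and O2 end up in `CC(C)OC=C=O`, and C5 and C7 in `C=C=O`.

So what would you predict with only this in hand? The forecaster reasoned that a concerted split had to run strongly asynchronous, with C5-O2 breaking ahead of C7-C1. It reasoned that the ester oxygen could carry negative charge, which should favour that break.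

How high should the barrier be? The forecaster judged that two high-energy ketenes would be a poor exchange for two lost sigma bonds, so the step should cost a great deal of energy. It concluded that the barrier would be high.

And the transition state? The forecaster pictured a late one that would look like the separated ketenes, with both bonds considerably stretched. The forecaster argued that C5-O2 would be less extended than C7-C1, because it would have progressed further and would carry zwitterionic character, but that reasoning is mistaken: a bond further along in breaking is more stretched, not less.

Now to the calculation. Unless something else is named, an energy here is an electronic energy at ωB97X-D/def2-TZVP on geometries from B3LYP-D3(BJ)/def2-SVP in the gas phase, and a barrier is counted from the reactant at its lowest located minimum. The full step comes to a 35.8 kcal/mol reaction energy in electronic energy between the separate, relaxed molecules of the two sides at ωB97X-D/def2-TZVP//B3LYP-D3(BJ)/def2-SVP in the gas phase. How high is the pass on the way there? The calculation gives a 52.3 kcal/mol barrier in electronic energy above the reactant at its lowest located minimum at ωB97X-D/def2-TZVP//B3LYP-D3(BJ)/def2-SVP in the gas phase. The blind forecast of 44.0 kcal/mol for the barrier in electronic energy above the reactant at its lowest located minimum at ωB97X-D/def2-TZVP//B3LYP-D3(BJ)/def2-SVP in the gas phase was 8.3 kcal/mol too low.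

Take the two breaking bonds one at a time. In the ring of the reactant you read a C7-C1 distance of 1.50 Å at the reactant end of the path. The saddle point itself carries a single imaginary frequency of 296i cm-1, and there you read a C7-C1 distance of 1.60 Å at the transition state. The forecast of 2.15 Å for C7-C1 was 0.55 Å too long.

Next comes C5-O2, with a C5-O2 distance of 1.39 Å at the reactant end of the path and then a C5-O2 distance of 2.43 Å at the transition state. The forecast of 1.95 Å for C5-O2 was 0.48 Å too short.

That leaves the look of the saddle point. By bond order is meant the Wiberg bond order in the IAO basis, by charge the IAO charge, at B3LYP-D3(BJ)/def2-SVP. For the breaking bonds you read a bond order of 0.77 for C7-C1 at the transition state and a bond order of 0.16 for C5-O2. The two ring bonds that stay show a bond order of 1.17 for C7-C5 and a bond order of 1.42 for O2-C1. How far has each breaking bond come? C7-C1 has covered 24% of the way to its product bond order, and C5-O2 has covered 84% of the way to its product bond order. And what does the imaginary mode do? Of the stretching of the two breaking bonds in the imaginary mode, C5-O2 makes up 90%. On average the two breaking bonds stand at 54% of their change in bond order at the transition state. The blind forecast that the transition state would be late does not hold: the saddle point is central.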